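The bonds that have to be made and broken are named by the atom labels of the reaction as drawn, `[CH:3]#[N+:7][CH2-:5].CC[C:9]1=[CH:6]CCCC1>>CC[C@:9]12CCCC[C@H:6]1[CH:3]=[N:7][CH2:5]2`. As drawn, from left to right, this step is a 1,3-dipolar cycloaddition of a nitrile ylide to an alkene. Two new bonds are needed, C3-C6 and C5-C9, and each joins an atom of one molecule to an atom of the other. The left side holds two separate molecules. The nitrile ylide is an open chain of three heavy atoms. At one end, C3 carries one hydrogen and is drawn with a triple bond to N7, the atom with the formal positive charge. At the other end stands C5, a methylene carbon with the formal negative charge. The alkene is ethylcyclohexene, whose ring holds the double bond between C6 and C9. The ethyl group stands on C9, and C6 carries one hydrogen. On the way to the right side, C6-C9 drops to a single bond, and no pair of atoms loses its connection. The link from C3 to the nitrogen is drawn as a double bond in the product, and both formal charges are gone. The right side is one neutral molecule, a bicycle in which a five-membered ring holding the nitrogen shares an edge with the six-membered carbocycle. C9 now bears no hydrogen, and C6 and C9 are both drawn as stereocentres with a defined configuration. Geometries, harmonic frequencies and energies are all computed at B3LYP-D3(BJ)/def2-SVP in the gas phase; throughout this class two molecules become one; both reaction energies are taken between the separate, relaxed molecules of the two sides, the reactant side's energy being taken off the product side's; 298.15 K, every species an ideal gas at 1 atm. The electronic reaction energy of this step, -66.6 kcal/mol, becomes -46.5 kcal/mol in free energy: the correction amounts to +20.1 kcal/mol. +15.4 kcal/mol is the entropy term by itself: two freely moving molecules have become one, which trades translation and rotation for vibration; zero-point energy and thermal enthalpy make up the other +4.7 kcal/mol of the correction. Across all classes, over 22,021 computed steps in which two molecules become one (none larger than 28 non-hydrogen atoms), the correction has a median of +18.1 kcal/mol, and four in five lie between +16.1 kcal/mol and +19.7 kcal/mol; a step of an unknown class can go by this: add 18.1 kcal/mol to its electronic reaction energy, give or take 2.0 kcal/mol. That count is mostly of cycloadditions, though, and a whole class of any kind can lie outside its margin, often at about 15 kcal/mol. Within the class, over 262 counted steps, the correction has its median at +19.4 kcal/mol; +18.3 kcal/mol to +20.3 kcal/mol holds four of five; the step told here stands inside that range. To estimate the reaction energy in free energy of a further step of this class, add 19.4 kcal/mol to its electronic reaction energy and allow 1.1 kcal/mol, as far as that range reaches from the median; such a margin covers the correction alone and says nothing of how accurate either reaction energy is. On this step, by the count of molecules alone, -66.6 kcal/mol plus 18.1 kcal/mol gives -48.5 kcal/mol, 2.0 kcal/mol from the computed -46.5 kcal/mol: inside the count's margin of 2.0 kcal/mol. With the class known, -66.6 kcal/mol plus 19.4 kcal/mol comes to -47.2 kcal/mol, which leaves 0.7 kcal/mol to the computed -46.5 kcal/mol, inside the class's margin of 1.1 kcal/mol; here the class's rule comes nearer.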